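Which bonds between the labelled atoms have to be made and broken in `CC[n:2]1[n:1][c:5](C(C)(C)C)[o:3][c:7]1=O>>CC[N-:2][N+:1]#[C:5]C(C)(C)C.O=[C:7]=[O:3]`? The step drawn here, read from left to right, is a loss of carbon dioxide from a 1,3,4-oxadiazol-2(3H)-one to a nitrile imine. Two bonds have to be broken, C5-O3 and N2-C7; every bond of the products joins atoms that are already bonded in the reactant. The reactant is one molecule, a five-membered ring running N2, N1, C5, O3, C7 and closed by the bond from C7 back to N2. The two nitrogens are neighbours in this ring, and O3 is its one oxygen. N2 carries an ethyl group, and C5 carries a tert-butyl group. N1 carries no substituent and is joined to C5 by the ring's carbon-nitrogen double bond. C7 carries a carbonyl oxygen outside the ring and is bonded to N2 and O3 as well. The two cuts divide the ring into two fragments: N2, N1 and C5 in one, O3 and C7 in the other. In the small product, `O=[C:7]=[O:3]`, C7-O3 rises to a double bond, and C7 now bears two double bonds to oxygen. In the large product, `CC[N-:2][N+:1]#[C:5]C(C)(C)C`, C5-N1 rises to a triple bond, N1 bears a formal positive charge, and N2 bears a formal negative charge beside its ethyl group. The two barriers are taken from the reactant at its lowest located minimum; one level serves throughout, B3LYP-D3(BJ)/def2-SVP, for geometries and harmonic frequencies too; free energies are for an ideal gas at 1 atm, 298.15 K; in this class one molecule passes through the saddle point. A Gibbs free energy of activation adds to the electronic barrier the changes in zero-point energy, thermal enthalpy and, times minus the temperature, entropy. The correction of -4.5 kcal/mol carries this step's electronic barrier, 53.2 kcal/mol, to the barrier in free energy, 48.7 kcal/mol. In the 111 steps counted for this class the median correction is -4.8 kcal/mol, four in five from -5.7 kcal/mol to -4.2 kcal/mol; this step's correction lies inside that range. The rule to carry over: electronic barrier less 4.8 kcal/mol gives the barrier in free energy, within 0.9 kcal/mol for at least four in five counted steps. Applied here the rule yields 48.4 kcal/mol, the calculation 48.7 kcal/mol; that leaves 0.3 kcal/mol, which is inside the margin.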